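Exam question: follow the step `C[C:6]#[N+:3][CH2-:8].C[C:1]#[C:4]c1ccccc1F>>C[C:6]1=[N:3][CH2:8][C:1](C)=[C:4]1c1ccccc1F` along its path from the reactant end to the product end, and say where its transition state lies and how high its barrier stands.

At the reactant end stand the two partners, the nitrile ylide `C[C:6]#[N+:3][CH2-:8]` and the alkyne `C[C:1]#[C:4]c1ccccc1F`. In the nitrile ylide, C6 carries a methyl group and is triply bonded to N3. N3 bears the formal positive charge and is joined to C8, a methylene end that bears the formal negative charge. In the alkyne, C1 and C4 are joined by a triple bond; C1 carries a methyl group, and C4 carries a phenyl ring with a fluorine atom on the ring carbon next to the point of attachment.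

The step drawn here, read from left to right, is a 1,3-dipolar cycloaddition of a nitrile ylide to an alkyne.

The product as drawn is `C[C:6]1=[N:3][CH2:8][C:1](C)=[C:4]1c1ccccc1F`, which has a five-membered ring. Two bonds form, C6-C4 and C8-C1. C6-C4 links the carbon that carries the ylide's methyl group to the alkyne carbon that carries the phenyl ring. C8-C1 links the methylene end to the alkyne carbon that carries the methyl group. C4-C1, triple in the alkyne, is drawn double in the ring. N3 is drawn neutral in the ring, with a double bond to C6, and C8 is drawn as a neutral methylene group between N3 and C1.

For the path itself, unless something else is named, an energy here is an electronic energy at B3LYP-D3(BJ)/def2-SVP in the gas phase, and a barrier is counted from the complex of the two partners. Likewise, bond orders are Wiberg bond orders in the IAO basis.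

How far is C6 from C4, and C8 from C1, on the way up to the transition state, and what is the energy there? 25% into the stretch of the path in which the bonds change, the electronic energy at B3LYP-D3(BJ)/def2-SVP in the gas phase stands at 11.6 kcal/mol above the complex of the two partners; C6-C4 is 2.52 Å long (bond order 0.14), C8-C1 is 2.52 Å long (0.18).

Where does the transition state lie? The transition state comes at 28% of the stretch of the path in which the bonds change.

How high does it stand? The step has an 11.7 kcal/mol barrier in electronic energy above the complex of the two partners at B3LYP-D3(BJ)/def2-SVP in the gas phase, and beside it stands a 12.8 kcal/mol barrier in electronic energy above the complex of the two partners at ωB97M-V/def2-TZVP//B3LYP-D3(BJ)/def2-SVP in the gas phase.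

Judged by how far the bond changes have come at the transition state, 18% on average (under 40% early, over 60% late), the transition state is early; the per cent of the stretch says where it lies on the way, which is another measure. The path has a single stage.

Now look again at C6 and C4, and at C8 and C1, the atoms of the two new bonds. 100% into the stretch of the path in which the bonds change, the electronic energy at B3LYP-D3(BJ)/def2-SVP in the gas phase stands at 63.0 kcal/mol below the complex of the two partners; C6-C4 is 1.65 Å long (bond order 0.97), C8-C1 is 1.54 Å long (0.99).

The point at 100% of that stretch is not the path's end: its energy stands 21.6 kcal/mol above the minimum at the product end of the path. The calculation gives a reaction energy in electronic energy between the minima at the two ends of the path at B3LYP-D3(BJ)/def2-SVP in the gas phase that comes to -84.6 kcal/mol.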